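`CC[C:8]#[N+:9][O-:2].C[C:3](C)=[S:6]`

I start with the ring of five atoms where the bonds change: C8, N9, O2, C3 and S6. C8, N9 and O2 sit in a row in one molecule, `CCC#[N+][O-]` in the ethyl case. C3 and S6 are the two ends of the double bond in the other molecule, `CC(C)=S`. Here is the whole step as drawn for the ethyl member: `CC[C:8]#[N+:9][O-:2].C[C:3](C)=[S:6]>>CC[C:8]1=[N:9][O:2][C:3](C)(C)[S:6]1`. And here it is for the trifluoromethyl member: `FC(F)(F)[C:8]#[N+:9][O-:2].C[C:3](C)=[S:6]>>C[C:3]1(C)[O:2][N:9]=[C:8](C(F)(F)F)[S:6]1`. I read off two new bonds, C8-S6 and O2-C3. S6-C3 drops to a single bond, and C8-N9 drops from a triple to a double bond.

The two members differ in one group. That group stands directly on C8, an atom that takes on a new bond. Ethyl sits there in one member, trifluoromethyl in the other. Everything else is identical. Now my questions. How high is each barrier? What happens to each new bond at the transition state? Where does each step end?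

I need energies now, and I fix the convention. What follows is electronic energy at ωB97M-V/def2-TZVP on geometries from B3LYP-D3(BJ)/def2-SVP in the gas phase, with each barrier counted from the separated molecules, wherever nothing else is named. In the calculation, from the ethyl member to the trifluoromethyl member the barrier in electronic energy above the separated molecules at ωB97M-V/def2-TZVP//B3LYP-D3(BJ)/def2-SVP in the gas phase goes up by 1.7 kcal/mol, from 3.3 kcal/mol to 5.0 kcal/mol. I write that down and go to the two transition states.

The group stands on C8. The next bond to ask about is C8-S6. How long is it in each member? The optimised structures settle it: C8-S6 at the transition state of the trifluoromethyl member, 2.40 Å, is shorter than that bond at the transition state of the ethyl member, 2.48 Å. Now O2-C3. O2 is joined to N9, and N9 to C8. How long is this one? Here, O2-C3 at the transition state of the trifluoromethyl member, 2.61 Å, is longer than that bond at the transition state of the ethyl member, 2.30 Å.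

I want a second measure. Bond orders are Wiberg bond orders in the IAO basis, at B3LYP-D3(BJ)/def2-SVP. How far has each new bond come? For C8-S6, the share of its change in bond order that C8-S6 has made at the transition state of the ethyl member, 25%, and that at the transition state of the trifluoromethyl member, 27%, are about the same. For O2-C3, the share of its change in bond order that O2-C3 has made at the transition state of the ethyl member, 23%, is larger than that at the transition state of the trifluoromethyl member, 15%. I check the balance inside the ethyl member. At the transition state of the ethyl member, C8-S6 and O2-C3 are about equally far along. As for the place on the path, the transition state is early in both members.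

Where does each step end? The calculation has it that the reaction energy in electronic energy between the separate, relaxed molecules of the two sides at ωB97M-V/def2-TZVP//B3LYP-D3(BJ)/def2-SVP in the gas phase for the trifluoromethyl member, -52.8 kcal/mol, is lower than that for the ethyl member, -47.9 kcal/mol. I take that as settled and line up the last pair of quantities. Does the C8-S6 distance at the transition state go along with the barrier?

In this pair the lower barrier in electronic energy above the separated molecules at ωB97M-V/def2-TZVP//B3LYP-D3(BJ)/def2-SVP in the gas phase goes with the longer C8-S6 distance at the transition state.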